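`O=C(c1ccoc1)[N:7]=[S@:4](c1ccccc1)[CH2:6][CH3:5]`

A phenyl ring and an ethyl group sit on sulfur S4, and nitrogen N7, joined to S4 by a drawn double bond, carries an acyl group, in this reaction: `O=C(c1ccoc1)[N:7]=[S@:4](c1ccccc1)[CH2:6][CH3:5]>>[CH2:5]=[CH2:6].O=C(c1ccoc1)[NH:7][S:4]c1ccccc1`.

As drawn, from left to right, this step is a syn elimination of a sulfilimine over five centres, the nitrogen taking the beta hydrogen, giving an alkene and a sulfenamide.

What is the acyl group on N7? Its carbonyl carbon is bonded to N7 and to a furan ring, at the ring carbon separated from the ring oxygen by one further ring carbon.

What sits at the two carbons of the ethyl group? C6 is a methylene bonded to S4 and C5. C5 is a methyl end, and H5 is one of its three hydrogens. In the reactant, `[CH3:5][CH2:6][S@:4](=[N:7]C(=O)c1ccoc1)c1ccccc1`, N7 bears no hydrogen, and S4 has a defined configuration as drawn.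

Which bonds change? H5 passes from C5 to N7: the H5-C5 bond breaks and the H5-N7 bond forms. The C6-S4 bond breaks as well. The C5-C6 bond rises to a double bond.

What comes out? C5 and C6 leave as ethene, `[CH2:5]=[CH2:6]`. The other product is the sulfenamide `O=C([NH:7][S:4]c1ccccc1)c1ccoc1`. In it, N7 holds the former H5, S4 and the carbonyl carbon, while S4 holds N7 and the phenyl ring. The bond between sulfur and nitrogen is drawn single here.

A barrier is counted from the reactant at its lowest located minimum; the barriers told here are electronic energies, all at B3LYP-D3(BJ)/def2-SVP; every structure stays as optimised in the gas phase; a solvent model changes the energy alone.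

The barrier of this step is 23.8 kcal/mol in the gas phase, 25.3 kcal/mol in a conductor-like polarizable continuum model of acetonitrile; that makes a shift of +1.5 kcal/mol.

Across the 75 steps counted in this class, a median shift of +3.2 kcal/mol is found, and a span of +1.2 kcal/mol to +4.6 kcal/mol for eight of ten; this step is one of the counted; it lies within that span.

Turning to a further step of this class, add 3.2 kcal/mol to the value in the gas phase, and the result estimates that step's barrier in the conductor-like model of acetonitrile, the margin being 2.0 kcal/mol, the farthest that the span runs from its median; the margin speaks of the shift alone and leaves open whether the continuum model is right; with 2.0 kcal/mol of margin on 3.2 kcal/mol, eight cases of ten share the sign of the shift, while its size runs from +1.2 kcal/mol to +4.6 kcal/mol.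

This step's barrier by the rule is 23.8 kcal/mol plus 3.2 kcal/mol, which is 27.0 kcal/mol, beside 25.3 kcal/mol computed in the conductor-like model of acetonitrile; the two lie 1.7 kcal/mol apart, inside the margin; with nothing added the gap would be 1.5 kcal/mol: on this step the rule does worse than leaving the barrier as it is. B3LYP-D3(BJ)/def2-SVP puts this step's gas-phase barrier too low: on the same geometries ωB97M-V/def2-TZVP gives 34.3 kcal/mol.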